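`C[CH:8]1[NH:3][C:6](=O)[CH2:7]1`

Start with the ring of atoms in which the bonds change: at the saddle point of this step, N3, C6, C7 and C8 form a ring of four atoms. Which molecule carries them? You have the reaction in front of you: `C[CH:8]1[NH:3][C:6](=O)[CH2:7]1>>[H]/[N:3]=[CH:8]/C.O=[C:6]=[CH2:7]`.

A class here gathers steps in which the same bonds change; in this step a carbon-carbon bond breaks, a carbon-nitrogen bond breaks, a carbon-carbon single bond becomes a double bond and a carbon-nitrogen single bond becomes a double bond; its fellow members are steps that start from one molecule, from two public data sets, recomputed here. For the class it counts which bonds change and which of them share an atom, nothing else in the molecule; no member has more than 9 non-hydrogen atoms.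

Now look at the drawing with me. The reactant is a beta-lactam, a cyclic amide, and as drawn its ring has four members. What does each of those atoms bear? N3 is the amide nitrogen, with one hydrogen. C6 is the carbonyl carbon, double-bonded to its oxygen. C7 is a methylene group, joined to C6 and to C8. C8 bears one hydrogen and a methyl group, the one carbon substituent on the ring.

Which bonds are lost? C8-C7 breaks and N3-C6 breaks. These two bonds share no atom, and you can see that one molecule comes apart into two.

What is new in the products? C8-N3 rises to a double bond, which gives an imine: C8 bears its methyl group and one hydrogen, and N3 bears one hydrogen. C7-C6 rises to a double bond, which gives ketene: C6 now carries two double bonds, one to C7 and one to oxygen, and C7 is a methylene end.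

One level throughout, B3LYP-D3(BJ)/def2-SVP, geometries and harmonic frequencies included; 298.15 K, an ideal gas at 1 atm; in this class one molecule passes through the saddle point; each barrier is taken from the minimum at the reactant end of the path. The Gibbs free energy of activation is the electronic barrier plus the changes in zero-point energy and thermal enthalpy, plus the entropy term, which is minus the temperature times the change in entropy. A correction of -3.5 kcal/mol leads from this step's barrier of 66.6 kcal/mol in electronic energy to 63.1 kcal/mol in free energy. By itself the entropy term is -0.8 kcal/mol: on one molecule's way to the saddle point, translation and nearly all rotation stay as they were. Four in five of 77 counted steps of the class show a correction from -4.7 kcal/mol to -2.2 kcal/mol, median -3.5 kcal/mol; this step's correction lies inside that range. Taking 3.5 kcal/mol off the electronic barrier of each of these steps gave the one in free energy to within 1.3 kcal/mol in at least four cases in five: the margin to keep. On this step the rule predicts 63.1 kcal/mol, the calculation finds 63.1 kcal/mol, 0.0 kcal/mol away, inside the margin.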